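What do the two structures of this step show, atom by atom?

Take the groups on and beside the reacting atoms, as they stand in the drawing: `COC(=O)[CH-:7][S@@+:5](C)[CH2:4][C:6](c1ccco1)=[CH2:3]>>COC(=O)[C@@H:7]([CH2:3][C:6](c1ccco1)=[CH2:4])[S:5]C`.

The step drawn here, read from left to right, is a [2,3]-sigmatropic rearrangement of an allylic sulfonium or ammonium ylide.

On the left is one molecule carrying two opposite formal charges. S5 is a sulfonium centre with the positive charge, and it holds three carbons: a methyl group, C4 and C7. C7 carries the negative charge, one hydrogen and a methyl ester group. C4 is a methylene joined to C6. C6 bears a furan ring, attached through the ring carbon next to the oxygen, and it is doubly bonded to C3, a terminal methylene. The drawing also fixes the configuration at the sulfur.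

On the right is a neutral molecule with no formal charges. S5 is a neutral sulfur bonded to two carbons, its methyl group and C7. C7 is a stereocentre with four different partners: one hydrogen, the methyl ester group, S5 and C3. C3 is a methylene between C7 and C6, and C4 is the terminal methylene.

New on the product side is the C3-C7 bond. Gone is the C4-S5 bond. In the same step, C3-C6 drops to a single bond and C6-C4 rises to a double bond.

The energies are electronic, in the gas phase; each reaction energy is taken between the reactant and the product, each at its lowest located minimum; the two levels differ in how the energy is computed, not in the structures: the geometries are those of B3LYP-D3(BJ)/def2-SVP.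

This step's reaction energy is -35.3 kcal/mol at B3LYP-D3(BJ)/def2-SVP and -29.9 kcal/mol at B3LYP-D3(BJ)/def2-TZVP; that is a shift of +5.4 kcal/mol.

Within the class, over 43 counted steps, the median shift is +5.6 kcal/mol, with eight of ten between +1.6 kcal/mol and +6.2 kcal/mol; among those counted, this step lies inside that span.

For a further step in this class, its reaction energy at B3LYP-D3(BJ)/def2-SVP plus 5.6 kcal/mol stands for the one at B3LYP-D3(BJ)/def2-TZVP, usually to within 4.0 kcal/mol, that span's farthest reach from its median; the margin tells how well the one level can stand in for the other in this class, not how accurate either is.

This step by the rule: -35.3 kcal/mol plus 5.6 kcal/mol comes to -29.7 kcal/mol; at B3LYP-D3(BJ)/def2-TZVP the calculation gives -29.9 kcal/mol, 0.2 kcal/mol away, inside the margin.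

How often such an estimate holds was counted on some computed cases of the class; for further cases it may hold less often.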